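Bonds to track in `COC(=O)C[C:3][O:7]C.C[SiH3:5]>>COC(=O)C[C@H:3]([O:7]C)[SiH2:5]C`: C3-Si5 and C3-H5 are new on the product side, and Si5-H5 is gone. As drawn, from left to right, this step is an insertion of a singlet carbene into the Si-H bond of a hydrosilane. The carbene is `C[O:7][C:3]CC(=O)OC`, a methyl ester whose chain runs through one methylene carbon to C3. C3 is the carbene carbon: as drawn it has two neighbours, that methylene carbon and O7, and O7 carries a methyl group. This molecule has two methoxy groups, the one on C3 through O7 and the one of the ester group. The silane is `C[SiH3:5]`, methylsilane. Si5 has one methyl group and three hydrogens, and H5 is one of those three. On the right stands `COC(=O)C[C@H:3]([O:7]C)[SiH2:5]C`, a single molecule built from both partners. C3 there has four different substituents: the former H5, O7 with its methyl group, Si5, and the methylene carbon leading to the ester group. C3 is a stereocentre, and the product is drawn as one configuration. Si5 in the product bears its methyl group, two hydrogens and C3. By reaction energy is meant the difference between the separate, relaxed molecules of the two sides; electronic energies in the gas phase are used throughout; both levels are run on one set of geometries, from B3LYP-D3(BJ)/def2-SVP. This step's reaction energy reads -75.5 kcal/mol at B3LYP-D3(BJ)/def2-SVP and -73.0 kcal/mol at ωB97M-V/def2-TZVP; the shift is +2.5 kcal/mol. In this class, with 41 steps counted, the shift has its median at +2.9 kcal/mol; +1.8 kcal/mol to +3.8 kcal/mol holds eight of ten; this step is among those counted and lies inside that span. On a further step of the class, the class's rule gives that step's reaction energy at ωB97M-V/def2-TZVP as the one at B3LYP-D3(BJ)/def2-SVP plus 2.9 kcal/mol; 1.1 kcal/mol is the margin, that span's farthest reach from its median; it is the shift's spread that the margin measures: how near either level comes to the true value is another matter. Worked on this step, -75.5 kcal/mol plus 2.9 kcal/mol makes -72.6 kcal/mol, against -73.0 kcal/mol at ωB97M-V/def2-TZVP, 0.4 kcal/mol away, inside the margin; if the 2.9 kcal/mol is left out, the gap comes to 2.5 kcal/mol.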